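Which bonds have to be made and broken in `CO[C:4](=[CH2:3])/[CH:6]=[CH:5]/COC/[CH:7]=[CH:2]/C(F)(F)F>>CO[C:4]1=[CH:6][C@H:5]2COC[C@@H:7]2[C@@H:2](C(F)(F)F)[CH2:3]1`, and what barrier does the calculation give for the step?

As drawn, from left to right, this step is an intramolecular Diels-Alder reaction.

Two bonds have to be made, C3-C2 and C5-C7, and none is cut outright: C3-C4, C6-C5 and C2-C7 each drop to a single bond, while C4-C6 rises to a double bond.

The reactant is one open chain. Its diene runs C3, C4, C6, C5: C3 is a methylene end doubly bonded to C4, C4 is joined by a single bond to C6, and C6 is doubly bonded to C5. C4 carries a methoxy group through its oxygen, and C6 and C5 bear one hydrogen each. The dienophile is the double bond between C7 and C2, with one hydrogen on each carbon, and C2 also carries the trifluoromethyl group. Diene and dienophile belong to one molecule: a tether of three atoms, methylene, ether oxygen, methylene, runs from C5 to C7.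

The product holds two new rings. A six-membered carbocycle closes through C3, C4, C6, C5, C7 and C2, and the new bond C5-C7 also closes a five-membered ring with the tether; the two rings share that bond. The methoxy group now stands on the ring double bond at C4, C5 and C7 are ring-fusion carbons with one hydrogen each, and C2, which keeps the trifluoromethyl group, is bonded to the ring methylene C3. The structure as drawn gives C5, C7 and C2 defined configurations.

Counted from the reactant at its lowest located minimum: electronic energies, gas phase, geometries from B3LYP-D3(BJ)/def2-SVP throughout.

At B3LYP-D3(BJ)/def2-SVP this step's barrier is 22.7 kcal/mol, at B3LYP-D3(BJ)/def2-TZVP 26.4 kcal/mol: a move by +3.7 kcal/mol.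

That move has a median of +2.9 kcal/mol in its class (329 steps computed alike) and runs from +1.6 kcal/mol to +4.2 kcal/mol in eight of ten: this step lies inside that span.

For a next step of this class computed alike: add the class's median to the barrier at B3LYP-D3(BJ)/def2-SVP and allow for 1.3 kcal/mol: so near the sum came to the barrier at B3LYP-D3(BJ)/def2-TZVP in eight of ten or more of these steps.

On this step itself 22.7 kcal/mol with the median added gives 25.6 kcal/mol, 0.8 kcal/mol from the 26.4 kcal/mol at B3LYP-D3(BJ)/def2-TZVP: within that allowance.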